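`C(C[C@@H]1COCCO1)C[C:2](C[C@@H]1COCCO1)=[O:5].[RuH:1]1<-2<-3<-4<-5<-6(<-[cH]7[cH]6[cH]5[cH]4[cH]3[cH]27)<-[NH:4](CC[O]1)C`

The organic partner is a ketone, with carbonyl carbon C2 and oxygen O5, and in the drawing it is bound to nothing: it stands apart from the ruthenium complex as its own molecule. Carbon C2 carries an alkyl arm on either side, and each arm ends in a dioxane ring attached through a stereocentre. Here is the whole step, a ketone and a ruthenium hydride going to a secondary alcohol and a ruthenium amide:

`C(C[C@@H]1COCCO1)C[C:2](C[C@@H]1COCCO1)=[O:5].[RuH:1]1<-2<-3<-4<-5<-6(<-[cH]7[cH]6[cH]5[cH]4[cH]3[cH]27)<-[NH:4](CC[O]1)C>>C(C[C@@H]1COCCO1)C[C@H:2](C[C@@H]1COCCO1)[OH:5].[Ru:1]1<-2<-3<-4<-5<-6(<-[cH]7[cH]6[cH]2[cH]5[cH]4[cH]73)[N:4](CC[O]1)C`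

The origin of the energies and coordinates is a neural network potential, OrbMol v2.

Start with the metal. In the starting complex Ru1 carries benzene and an amino alkoxide. The benzene ring holds on side-on through all its carbons, while the amine nitrogen N4 and the alkoxide oxygen, joined by an ethylene bridge, form a chelate ring through Ru1. N4 also carries a methyl group and H4, and H1 sits directly on Ru1.

Now the atoms that move. By the drawing, C2-H1 and O5-H4 form while Ru1-H1 and N4-H4 break. The drawing shows a transfer of two hydrogens, one from ruthenium and one from nitrogen, to a carbonyl group. In the product drawing C2 has become a stereocentre, and Ru1 keeps its benzene, N4 and the alkoxide oxygen. This is a single step of the cycle, from a complex taken as already formed.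

My questions for this step: Do the partners stay together throughout? How far has H1 travelled at the transition state, and is H4 moving along with it? Is there a stop on the way with H1 alone transferred? What does the climb cost, and where does it finish?

The two molecules lie together as a single complex at the start and at the end. Shape first, taking the transition state as the reference point. At the transition state C2-H1 comes to 1.20 Å, and Ru1-H1 is 1.92 Å at the saddle. O5-H4 comes to 1.32 Å at the saddle, and at the transition state N4-H4 is 1.19 Å. At the saddle point O5-C2 measures 1.34 Å, and Ru1-N4 is 2.09 Å at the transition state. The angle Ru1-H1-C2 measures 155° in the transition structure, and the angle N4-H4-O5 measures 171° at the transition state. At the transition state the hydride lies nearer to carbon than to the metal but still bridges both, and the proton is on the move. The path runs through to the alcohol, and it is less sure that no ion pair, with the hydride alone moved, lies on the way behind a saddle point of its own. No bond lengths are given for the start and the end, as too few were checked.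

OrbMol v2 aims to copy ωB97M-V/def2-TZVPD, and a small network trained at this level on similar steps corrected the electronic energies. On to the energies.

The zero is the first minimum, with gas-phase electronic energy. The forward step has an activation barrier of 16.3 kcal/mol. One conformer and arrangement of the partners was followed, and a lower one is not ruled out. Counted from the start, the final form is 4.9 kcal/mol higher, leaving 11.4 kcal/mol for the reverse step. The electronic energies hold no zero-point energy, while a hydrogen moves in this step.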